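`[CH2:3]=[CH:6][CH:4]=[CH2:2].C1CC1[CH:9]=[O:1]>>C1CC1[C@@H:9]1[CH2:3][CH:6]=[CH:4][CH2:2][O:1]1`

`N#C/[CH:3]=[CH:6]/[CH:4]=[CH2:2].C1CC1[CH:9]=[O:1]>>N#C[C@@H:3]1[CH:6]=[CH:4][CH2:2][O:1][C@@H:9]1C1CC1`

Each of the two reactions drawn here, read from left to right, is a hetero-Diels-Alder reaction of a diene with a heterodienophile.

Same in the hydrogen member and the cyano member: the heterodienophile, cyclopropanecarbaldehyde, an aldehyde with carbonyl carbon C9 and oxygen O1, where C9 carries the cyclopropyl ring. That three-membered ring takes no part in the bond changes. Same too is the four-carbon chain of the diene, C3, C6, C4, C2 in a row, with double bonds C3-C6 and C4-C2. Two bonds form in each reaction: C3-C9 and C2-O1. No bond breaks as drawn. In the same step C9-O1, C3-C6 and C4-C2 each drop to a single bond, and C6-C4 rises to a double bond. The diene of the hydrogen member is plain butadiene, with C3 a methylene end. The one change: in the cyano member a cyano group replaces a hydrogen on C3. The group sits directly on an atom that gains a bond, the new C3-C9 bond. C2 is a methylene end in both. Each product is a six-membered ring of O1, C2, C4, C6, C3 and C9, a dihydropyran with the C6-C4 double bond and the cyclopropyl ring on C9. The cyano member's product also carries the cyano group on C3, next to C9 in the ring.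

Electronic energy and the gas phase hold for every barrier here; each structure is the one optimised at B3LYP-D3(BJ)/def2-SVP, whatever the level of its energy; at 1.0 kcal/mol or less a gap counts as too close to call; the zero of both barriers is the separated molecules. At B3LYP-D3(BJ)/def2-SVP the calculation gives 24.4 kcal/mol for the hydrogen member and 23.1 kcal/mol for the cyano member; the cyano member's is the lower by 1.3 kcal/mol. The hydrogen member's barrier stands at 27.5 kcal/mol and the cyano member's at 26.7 kcal/mol at B3LYP-D3(BJ)/def2-TZVP; at 0.8 kcal/mol apart the two are too close to call. Between B3LYP-D3(BJ)/def2-SVP and B3LYP-D3(BJ)/def2-TZVP the two barriers move by +3.1 kcal/mol (the hydrogen member) and +3.6 kcal/mol (the cyano member); the gap between the two, counted as the cyano member's barrier less the hydrogen member's, changes from -1.3 kcal/mol to -0.8 kcal/mol, by 0.5 kcal/mol. Across 509 counted pairs of 516 reactions in this class, the sizes of the moves have these medians: 3.8 kcal/mol for a barrier, 0.3 kcal/mol for a gap; for eight of ten gaps the move is 0.9 kcal/mol or less; among the 357 pairs with a called gap at B3LYP-D3(BJ)/def2-SVP the order is the same at B3LYP-D3(BJ)/def2-TZVP for 334, the other way round for 1 and too close to call for 22; the count holds this pair too. Should a further pair of this class come up, carry the gap over from B3LYP-D3(BJ)/def2-SVP to B3LYP-D3(BJ)/def2-TZVP unchanged and allow 0.9 kcal/mol, which covers eight cases of ten; against a gap's 0.3 kcal/mol, a barrier's own median move is 3.8 kcal/mol: twice as much or more; these numbers are on the change of level alone, not on how true either level is. Here the gap moves by 0.5 kcal/mol and so lies within the 0.9 kcal/mol that eight of ten keep; the cyano member has the lower barrier at B3LYP-D3(BJ)/def2-SVP; at B3LYP-D3(BJ)/def2-TZVP the two are too close to call.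

How often such an estimate holds was counted on some computed cases of the class; for further cases it may hold less often.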